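In `CO[C@@H]1[C@@H]([N+](=O)[O-])[C@H:3]2[CH:4]=[CH:7][C@@H:5]1[C:1](=O)[O:2]2>>O=[C:1]=[O:2].CO[C@@H]1[C@@H]([N+](=O)[O-])[CH:3]=[CH:4][CH:7]=[CH:5]1`, a nitro group stands on the ring carbon next to C3 and a methoxy group on the ring carbon next to C5, and these two substituted carbons are bonded to each other. The reactant has a six-membered carbon ring with one double bond. That double bond joins C4 and C7, with C4 bonded to C3 and C7 bonded to C5. A two-atom chain links C3 and C5: C3 carries O2, O2 is bound to C1, and C1, which also bears a carbonyl oxygen, is attached to C5. Each of C3 and C5 bears one hydrogen. In the reaction, C5-C1 breaks and C3-O2 breaks, and the chain leaves as carbon dioxide, in which O2-C1 rises to a double bond. The carbon ring left behind now has two double bonds: C4-C3 rises to a double bond, C5-C7 rises to a double bond, and C7-C4 drops to a single bond. C3 and C5 now each bear a hydrogen and a double bond in place of their bonds to the chain. A card (the numbers of one class's reactions, counted together) of this reaction's class rests on 34 reactions that we have computed ourselves; each is, as drawn, a retro-Diels-Alder loss of carbon dioxide from the bicyclic adduct of a 2-pyrone and an alkene; without exception they start from the adduct of 2-pyrone and an (E)-1,2-disubstituted alkene. Electronic energies throughout, at ωB97M-V/def2-TZVP//B3LYP-D3(BJ)/def2-SVP in the gas phase; barriers are measured from the minimum at the reactant end of the path. Eight of ten barriers of the card lie between 38.1 kcal/mol and 40.4 kcal/mol; the median is 39.5 kcal/mol. The card checks itself: one member is left out and estimated by the median of the rest, and so each in turn; the mean miss is 0.8 kcal/mol, and for 94% of the members the estimate comes within two kcal/mol. The card's estimate for this reaction, made without it, comes to 39.4 kcal/mol. This reaction's calculated barrier is 39.6 kcal/mol. Held against the range that eight in ten of the card's barriers fill, this barrier lies inside it. The estimate missed by 0.2 kcal/mol, too low; that is smaller than the card's mean error of 0.8 kcal/mol. At the saddle point, the card has C5-C1 between 1.77 Å and 1.81 Å in eight of ten reactions and estimates 1.79 Å; calculated: 1.78 Å; the card has C3-O2 between 2.15 Å and 2.21 Å in eight of ten reactions and estimates 2.18 Å; calculated: 2.16 Å.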